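`CC[N+:1](=[CH2:3])[O-:7].FC(F)[C:2]#[CH:4]>>CC[N:1]1[CH2:3][C:2](C(F)F)=[CH:4][O:7]1`

`CC[N+:1](=[CH2:3])[O-:7].Clc1ccc([C:2]#[CH:4])cc1>>CC[N:1]1[CH2:3][C:2](c2ccc(Cl)cc2)=[CH:4][O:7]1`

As drawn, from left to right, either reaction is a 1,3-dipolar cycloaddition of a nitrone to an alkyne.

One change between the two structures: the group on C2. The difluoromethyl member has a carbon bearing two fluorines and one hydrogen there; the 4-chlorophenyl member has a benzene ring there, with chlorine on the ring carbon opposite the one bonded to C2. The nitrone is the same in both: N1 carries a formal plus charge, an ethyl group, a double bond to the methylene carbon C3 and a single bond to O7, which carries the formal minus charge. Each alkyne is terminal: C2 and C4 share the triple bond, and C4 carries one hydrogen. Note to self: C2 is itself a reacting atom. The changed group stands directly on an atom that gains a bond. For both members two bonds form, C3-C2 and O7-C4, and no bond breaks as drawn. C3-N1 drops to a single bond, and C2-C4 is a double bond in the product. Each product is a neutral five-membered ring, running N1, C3, C2, C4, O7 and back to N1, with the ethyl group on N1 and the changed group on C2.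

At 1.0 kcal/mol or less a gap counts as too close to call; every barrier below is an electronic energy at B3LYP-D3(BJ)/def2-SVP; the energies in both media rest on the geometries optimised in the gas phase; a barrier means, for both members, the height above the separated molecules.

In the gas phase one finds a barrier of 3.5 kcal/mol for the difluoromethyl member and of 9.4 kcal/mol for the 4-chlorophenyl member, a gap of 5.9 kcal/mol with the difluoromethyl member as the lower.

The barriers in a conductor-like polarizable continuum model of toluene are 5.3 kcal/mol for the difluoromethyl member and 11.1 kcal/mol for the 4-chlorophenyl member: the two lie 5.8 kcal/mol apart, and the difluoromethyl member has the lower barrier.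

Going from the gas phase to the conductor-like model of toluene, the barrier of the difluoromethyl member moves by +1.8 kcal/mol, that of the 4-chlorophenyl member by +1.7 kcal/mol; taken as the 4-chlorophenyl member's barrier less the difluoromethyl member's, the gap is +5.9 kcal/mol in the gas phase and +5.8 kcal/mol in the conductor-like model of toluene, a move of 0.1 kcal/mol.

Across 266 counted pairs of 274 reactions in this class, a single barrier moves by a median of 2.2 kcal/mol, the gap of a pair by a median of 0.2 kcal/mol, signs left aside; eight of ten gaps keep within 0.4 kcal/mol; the order that is called in the gas phase, in 183 pairs, stands in the conductor-like model of toluene in 173, is turned round in none and is too close to call in 10; the count holds this pair too.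

As for a further pair of this class, the gap in the conductor-like model of toluene is estimated as the gap in the gas phase, plus or minus 0.4 kcal/mol in eight cases of ten; against a gap's 0.2 kcal/mol, a barrier's own median move is 2.2 kcal/mol: twice as much or more; these numbers leave aside how near the continuum model comes to the truth.

For this pair the gap's move is 0.1 kcal/mol: within the 0.4 kcal/mol of eight in ten; the order of the two holds, with the difluoromethyl member the lower in the gas phase as in the conductor-like model of toluene.

How often such an estimate holds was counted on some computed cases of the class; for further cases it may hold less often.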